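Start with what the drawing itself can tell: `C[C:8](=O)[O:4][NH:5][CH2:9][CH:1](C)C>>C[C:8](=O)[CH:1](C)C.[O-:4][NH+:5]=[CH2:9]`. C8 is the carbonyl carbon of an acetyl group, and that group sits on O4. O4 is bonded to N5, which carries one hydrogen. N5 is bonded to the methylene carbon C9, and C9 to C1, which bears two methyl groups and one hydrogen.

What has to change? C1-C9 breaks, C8-O4 breaks, and the new bond C1-C8 forms. The acetyl group ends up on C1 as a ketone. O4, N5 and C9 leave as a separate molecule with a negative formal charge on O4 and a positive one on N5, and C9-N5 rises to a double bond. At the saddle point, the reacting atoms form a ring of five atoms.

The saddle point and the minima on both sides were optimised at B3LYP-D3(BJ)/def2-SVP, and every other level here is a single point on those geometries. How high is the barrier, then, and how much does its number depend on the level? Energies are given in electronic energy at B3LYP-D3(BJ)/def2-SVP in the gas phase, unless something else is named, and a barrier is counted from the minimum at the reactant end of the path. For this step the calculation gives a 93.9 kcal/mol barrier in electronic energy above the minimum at the reactant end of the path at B3LYP-D3(BJ)/def2-SVP in the gas phase. Between the ends of the path, the same calculation has a 22.7 kcal/mol reaction energy in electronic energy between the minima at the two ends of the path at B3LYP-D3(BJ)/def2-SVP in the gas phase.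

A sceptic asks next what a second level says about the same structures. What does M06-2X/def2-TZVP give? The single points yield a 99.1 kcal/mol barrier in electronic energy above the minimum at the reactant end of the path at M06-2X/def2-TZVP//B3LYP-D3(BJ)/def2-SVP in the gas phase. The ends of the path are separated by a 26.9 kcal/mol reaction energy in electronic energy between the minima at the two ends of the path at M06-2X/def2-TZVP//B3LYP-D3(BJ)/def2-SVP in the gas phase. By how much do the barriers at these two levels differ? Going from B3LYP-D3(BJ)/def2-SVP to M06-2X/def2-TZVP//B3LYP-D3(BJ)/def2-SVP, in electronic energy in the gas phase, raises the barrier, counted from the minimum at the reactant end of the path, by 5.2 kcal/mol.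

One further level remains to be asked: what does ωB97M-V/def2-TZVP give on these geometries? Its single points yield a 99.7 kcal/mol barrier in electronic energy above the minimum at the reactant end of the path at ωB97M-V/def2-TZVP//B3LYP-D3(BJ)/def2-SVP in the gas phase. For the two ends of the path, the computed value is a 26.9 kcal/mol reaction energy in electronic energy between the minima at the two ends of the path at ωB97M-V/def2-TZVP//B3LYP-D3(BJ)/def2-SVP in the gas phase. And the difference from the geometry's own level? Going from B3LYP-D3(BJ)/def2-SVP to ωB97M-V/def2-TZVP//B3LYP-D3(BJ)/def2-SVP, in electronic energy in the gas phase, raises the barrier, counted from the minimum at the reactant end of the path, by 5.8 kcal/mol.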